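In the step `CC[C@:2]1(C)[CH-:5][N:1]1C(C)=[NH2+]>>CC/[C:2](C)=[CH:5]/[N:1]=C(\C)N`, C2-N1 breaks and C2-C5 rises to a double bond. Those are the two changes to follow. The reactant contains a three-membered ring of two carbons and one nitrogen. Its members are N1, C2 and C5. C2 carries an ethyl group and a methyl group, and C5 carries a single hydrogen and the formal negative charge. N1 carries the side chain: a carbon with a methyl group, doubly bonded to a nitrogen that has two hydrogens and the formal positive charge. The reactant is thus neutral overall, with two opposite formal charges placed on separate atoms. In the drawn product the ring is gone. C2 still bears its ethyl and methyl groups, C5 still bears its hydrogen and stays joined to N1, and the chain runs from C2 through C5 and N1 to the side-chain carbon. That carbon is now drawn with a double bond to N1 and a single bond to an amino group, and the formal charges have disappeared. C2 and N1 are neighbours in the ring. Breaking the bond between them opens it.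

What does this opening cost in energy? Where along the path does the transition state lie? How long is C2-N1 at that transition state, and what bond order does it keep there? At what point of the path does C2-N1 reach the midpoint of its change? And how much energy separates the two ends of the path?

Unless something else is named, an energy here is an electronic energy at B3LYP-D3(BJ)/def2-SVP in the gas phase, and a barrier is counted from the minimum at the reactant end of the path. Bond orders are Wiberg bond orders in the IAO basis. The path has a single stage.

On the climb, the atoms to watch are C2 and N1, the two ends of the ring bond that has to go. 22% into the stretch of the path in which the bonds change, the electronic energy at B3LYP-D3(BJ)/def2-SVP in the gas phase stands at 7.1 kcal/mol above the minimum at the reactant end of the path; C2-N1 is 1.54 Å long (bond order 0.79).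

Next in view is the top of the climb. The transition state lies at 52% of the stretch of the path in which the bonds change, and judged by how far the bond changes have come, the transition state is central. The pair of atoms C2 and N1 is the place to look once more. 52% into the stretch of the path in which the bonds change, the electronic energy at B3LYP-D3(BJ)/def2-SVP in the gas phase stands at 11.2 kcal/mol above the minimum at the reactant end of the path; C2-N1 is 1.76 Å long (bond order 0.53). In the calculation, the height of the climb is a barrier in electronic energy above the minimum at the reactant end of the path at B3LYP-D3(BJ)/def2-SVP in the gas phase that comes to 11.2 kcal/mol, and beside it stands a barrier in electronic energy above the minimum at the reactant end of the path at ωB97M-V/def2-TZVP//B3LYP-D3(BJ)/def2-SVP in the gas phase that comes to 11.8 kcal/mol.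

The midpoint of the ring bond's change comes next. C2-N1 is half changed at 57% of the stretch of the path in which the bonds change.

Past the saddle point, attention stays on the distance between C2 and N1. 99% into the stretch of the path in which the bonds change, the electronic energy at B3LYP-D3(BJ)/def2-SVP in the gas phase stands at 6.8 kcal/mol below the minimum at the reactant end of the path; C2-N1 is 2.11 Å long (bond order 0.07). At 99% of that stretch the path is not yet at its end: the energy there lies 58.1 kcal/mol above the minimum at the product end of the path. The calculation gives the step a -64.9 kcal/mol reaction energy in electronic energy between the minima at the two ends of the path at B3LYP-D3(BJ)/def2-SVP in the gas phase.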